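The bonds to make and break sit in `CCC(=O)[C@H:7]1[CH2:3][C:8](OC)=[N:4]1>>CCC(=O)/[CH:7]=[N:4]\[C:8](OC)=[CH2:3]`. C3-C7 breaks. I find no new pair of atoms joined. C3-C8 rises to a double bond. N4-C7 rises to a double bond. C8-N4 drops to a single bond. Now I check the two ends. The reactant is drawn as a four-membered ring. Its ring atoms are C7, C3, C8 and N4. C7 carries the ketone group, and C8 carries the methoxy group. The product is an open chain. In it N4 stands between C7 and C8, and C3 is a methylene end.

The step drawn here, read from left to right, is a four-electron ring opening of a 1-azetine.

I write down my questions. How high is the saddle point of this one step? From where do I count it? What happens to the number when the same geometries go to other levels?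

I settle the convention now: the level is ωB97M-V/def2-TZVP//B3LYP-D3(BJ)/def2-SVP in the gas phase and the energies are given in electronic energy, unless something else is named; a barrier is counted from the reactant at its lowest located minimum. The calculation gives a barrier of 39.5 kcal/mol in electronic energy above the reactant at its lowest located minimum at ωB97M-V/def2-TZVP//B3LYP-D3(BJ)/def2-SVP in the gas phase.

Next comes the starting point. The path has a minimum at its reactant end, and that minimum is a starting point of its own. From it I get a barrier of 38.0 kcal/mol in electronic energy above the minimum at the reactant end of the path at ωB97M-V/def2-TZVP//B3LYP-D3(BJ)/def2-SVP in the gas phase. That makes two numbers for one saddle point.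

Now I turn to the levels. I keep the geometries and change only the energy calculation. With the saddle point and the minima on both sides kept as optimised at B3LYP-D3(BJ)/def2-SVP, the barrier in electronic energy above the reactant at its lowest located minimum in the gas phase comes to 34.5 kcal/mol at B3LYP-D3(BJ)/def2-SVP, 34.6 kcal/mol at B3LYP-D3(BJ)/6-31G(d), 39.4 kcal/mol at M06-2X/def2-TZVP, 41.0 kcal/mol at ωB97X-D/def2-SVP and 39.5 kcal/mol at ωB97M-V/def2-TZVP. I take the shifts one at a time. Beginning with the partner of the same functional, I note that set against B3LYP-D3(BJ)/def2-SVP, B3LYP-D3(BJ)/6-31G(d)//B3LYP-D3(BJ)/def2-SVP moves the barrier, counted from the reactant at its lowest located minimum, by 0.0 kcal/mol, which counts as about the same, both in electronic energy in the gas phase. The next comparison keeps the basis of the reference, and there set against B3LYP-D3(BJ)/def2-SVP, ωB97X-D/def2-SVP//B3LYP-D3(BJ)/def2-SVP raises the barrier, counted from the reactant at its lowest located minimum, by 6.4 kcal/mol, both in electronic energy in the gas phase. The final comparison changes both, and there set against B3LYP-D3(BJ)/def2-SVP, M06-2X/def2-TZVP//B3LYP-D3(BJ)/def2-SVP raises the barrier, counted from the reactant at its lowest located minimum, by 4.8 kcal/mol, both in electronic energy in the gas phase.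

Where does the step lead? I get a reaction energy of 9.0 kcal/mol in electronic energy between the minima at the two ends of the path at B3LYP-D3(BJ)/def2-SVP in the gas phase. I also find a reaction energy of 14.5 kcal/mol in electronic energy between the minima at the two ends of the path at ωB97M-V/def2-TZVP//B3LYP-D3(BJ)/def2-SVP in the gas phase.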